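`C=CC[N:7]=[N+:2]=[N-:1].c1coc([C:6]#[CH:3])c1`

What happens to the barrier of this azide-alkyne cycloaddition when the group on N7 is vinyl where it was allyl?

Let's begin with what the drawings tell us. The allyl reaction is `C=CC[N:7]=[N+:2]=[N-:1].c1coc([C:6]#[CH:3])c1>>C=CC[n:7]1[n:2][n:1][c:6](-c2ccco2)[cH:3]1`, and the vinyl reaction is `C=C[N:7]=[N+:2]=[N-:1].c1coc([C:6]#[CH:3])c1>>C=C[n:7]1[n:2][n:1][c:6](-c2ccco2)[cH:3]1`. In both, the alkyne is the same: C3 is its terminal carbon and carries a hydrogen, while C6 carries the furyl group. The azide has N7 at its substituted end, N2 in the middle and N1 at its free end. Two bonds form, N7-C3 and N1-C6. The product contains a new ring of five atoms.

Now look at where the change sits. It is directly on N7, an atom that forms a new bond. In the allyl member, a methylene carbon stands between N7 and the double bond. In the vinyl member, the double bond is attached straight to N7.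

From these structures alone, the forecaster reasoned that the allyl group would behave like a plain alkyl substituent. It expected the vinyl group to conjugate with the azide. That conjugation should stabilise the azide a little, and that alone would raise the barrier. It should also lower the azide's accepting orbital and make N1 a better electrophile. The forecaster thought the furyl alkyne would donate into that orbital. The forecaster concluded that this gain would slightly outweigh the conjugation lost on the way up, so the vinyl member should have the lower barrier.

For the energies that come next, the level is ωB97M-V/def2-TZVP//B3LYP-D3(BJ)/def2-SVP in the gas phase, the energies are given in electronic energy and a barrier is counted from the separated molecules, unless something else is named. On the order of the two barriers, the blind forecast that the vinyl member would have the lower barrier does not hold: the barrier in electronic energy above the separated molecules at ωB97M-V/def2-TZVP//B3LYP-D3(BJ)/def2-SVP in the gas phase for the vinyl member, 19.3 kcal/mol, is higher than that for the allyl member, 17.9 kcal/mol. Stated as a single difference, the barrier in electronic energy above the separated molecules at ωB97M-V/def2-TZVP//B3LYP-D3(BJ)/def2-SVP in the gas phase of the allyl member lies 1.4 kcal/mol below that of the vinyl member. As for the size of the gap, the blind forecast of 1.2 kcal/mol for the gap by which the vinyl member would lie below the other, both barriers taken in electronic energy above the separated molecules at ωB97M-V/def2-TZVP//B3LYP-D3(BJ)/def2-SVP in the gas phase, came out 2.6 kcal/mol too large.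

Let's now look at each transition state. For what comes next, the charges are IAO charges and the bond orders are of Wiberg's kind, in the IAO basis, at B3LYP-D3(BJ)/def2-SVP. The varied group stands on N7, and the bond to ask about next is N7-C3. The allyl member shows N7-C3 measuring 2.15 Å at the transition state of the allyl member, and the vinyl member shows N7-C3 measuring 2.18 Å at the transition state of the vinyl member. The other new bond is N1-C6. N1-C6 at the transition state of the allyl member, 2.28 Å, is longer than that bond at the transition state of the vinyl member, 2.23 Å. Taking each member on its own, N7-C3 and N1-C6 are about equally far along at the transition state of the allyl member, and N7-C3 and N1-C6 are about equally far along at the transition state of the vinyl member. On the position along the path, the transition state is early in both members.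

Now the charges on the azide's two ends. On N7 itself, the charge on N7 at the transition state of the allyl member, -0.19 e, is more negative than that at the transition state of the vinyl member, -0.16 e. The allyl member has N1 with a charge of -0.16 e at the transition state of the allyl member, and the vinyl member has N1 with a charge of -0.14 e at the transition state of the vinyl member. On the alkyne side, the two members are about the same in the charge on C3 and the charge on C6, all at the transition state.

Where the step ends, the reaction energy in electronic energy between the separate, relaxed molecules of the two sides at ωB97M-V/def2-TZVP//B3LYP-D3(BJ)/def2-SVP in the gas phase for the vinyl member, -74.3 kcal/mol, is higher than that for the allyl member, -77.0 kcal/mol. Finally, the barrier in electronic energy above the separated molecules at B3LYP-D3(BJ)/def2-SVP in the gas phase for the vinyl member, 13.3 kcal/mol, is higher than that for the allyl member, 12.1 kcal/mol.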